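`C[C:4](=O)[C@@:5]1(C)[CH:2]=[CH:6][C:8](C(=O)C(F)(F)F)=[CH:7]1>>C[C:4](=O)[C@@H:2]1[C:5](C)=[CH:7][C:8](C(=O)C(F)(F)F)=[CH:6]1`

`C[C:4](=O)[C@:5]1(C)[CH:2]=[CH:6][C:8](c2ccccn2)=[CH:7]1>>C[C:4](=O)[C@H:2]1[C:5](C)=[CH:7][C:8](c2ccccn2)=[CH:6]1`

As drawn, from left to right, either reaction is a [1,5]-sigmatropic shift of an acyl group around a cyclopentadiene ring.

One group differs between the two starting materials: the trifluoroacetyl member has a trifluoroacetyl group on C8, and the 2-pyridyl member has a 2-pyridyl ring on that same atom. The rest of the connectivity is the same in both.

Each starting material is built on a five-membered carbon ring. C5 is its one saturated ring carbon and holds a methyl group and an acetyl group, whose carbonyl carbon is C4. From C5 the ring runs through C2, C6, C8 and C7 and closes back on C5, with one double bond between C2 and C6 and another between C8 and C7.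

The bond changes are the same in both reactions. C4-C2 forms and C4-C5 breaks, which hands the acetyl group from C5 to its ring neighbour C2. The methyl group stays on C5. C5-C7 and C6-C8 each rise to a double bond, while C2-C6 and C8-C7 each drop to a single bond.

C8 is bonded to C6 and C7. It is not an end of the bond that forms or the bond that breaks, and it is not next to an atom that is: C6 stands between C8 and C2, and C7 stands between C8 and C5.

Each product is again a cyclopentadiene ring. C2 is now the saturated ring carbon, holding a hydrogen and the acetyl group, and C8 still carries its group.

Either member's barrier starts from the reactant at its lowest located minimum; both media use one set of geometries, optimised in the gas phase; at 1.0 kcal/mol or less a gap counts as too close to call; the numbers compared are electronic energies at B3LYP-D3(BJ)/def2-SVP.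

In the gas phase the calculation gives 25.0 kcal/mol for the trifluoroacetyl member and 26.9 kcal/mol for the 2-pyridyl member: the two lie 1.9 kcal/mol apart, and the trifluoroacetyl member has the lower barrier.

In a conductor-like polarizable continuum model of toluene the barrier is 24.0 kcal/mol for the trifluoroacetyl member and 26.0 kcal/mol for the 2-pyridyl member: the two lie 2.0 kcal/mol apart, and the trifluoroacetyl member has the lower barrier.

The barriers move by -1.0 kcal/mol for the trifluoroacetyl member and by -0.9 kcal/mol for the 2-pyridyl member between the gas phase and the conductor-like model of toluene: the gap (the 2-pyridyl member's barrier less the trifluoroacetyl member's) goes from +1.9 kcal/mol to +2.0 kcal/mol and so moves by 0.1 kcal/mol.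

Taking the counted pairs of the class together, 119 pairs of 98 reactions, 0.2 kcal/mol is the median size of a barrier's move and 0.1 kcal/mol that of a gap's; eight of ten gaps move by 0.3 kcal/mol or less; the order that is called in the gas phase, in 33 pairs, stands in the conductor-like model of toluene in 29, is turned round in none and is too close to call in 4; this pair is among those counted.

When a further pair of the class is taken up, take the gap in the gas phase as the estimate of the gap in the conductor-like model of toluene, usually to within 0.3 kcal/mol; the barriers themselves move at least twice as far: 0.2 kcal/mol in the median against 0.1 kcal/mol; these numbers are on the change of medium alone, not on how true the continuum model is.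

For this pair the gap's move is 0.1 kcal/mol: within the 0.3 kcal/mol that covers eight cases of ten; the pair's order holds: the trifluoroacetyl member has the lower barrier in the gas phase and in the conductor-like model of toluene.

How often such an estimate holds was counted on some computed cases of the class; for further cases it may hold less often.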